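`C[C:6]#[N+:2][N-:9]/[CH:5]=[N:7]/C(F)F`

The bond to make is C6-N7, and the drawing puts it here: `C[C:6]#[N+:2][N-:9]/[CH:5]=[N:7]/C(F)F>>C[c:6]1[n:2][n:9][cH:5][n:7]1C(F)F`. As drawn, from left to right, this step is a ring closure of an N-imidoyl nitrile imine to a 4H-1,2,4-triazole.

On the left stands an open chain. Its end carbon, C6, carries a methyl group and is triple-bonded to N2, which has a formal plus charge. N2 is joined to N9, which has a formal minus charge. N9 is singly bonded to C5, a carbon with one hydrogen, and C5 is double-bonded to N7, which carries the difluoromethyl group. On the right stands a neutral five-membered ring. C6-N7 closes that ring and is the new bond of the step. No connection between two atoms is gone from the left side. In the drawing, C6-N2 drops to a double bond, N9-C5 rises to a double bond, and C5-N7 drops to a single bond. N7 ends up bonded to C5, C6 and the difluoromethyl carbon.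

One set of geometries, optimised at B3LYP-D3(BJ)/def2-SVP, serves both levels; the comparison is of electronic energies in the gas phase; by reaction energy is meant the difference between the reactant and the product, each at its lowest located minimum. This step's reaction energy is -48.3 kcal/mol at M06-2X/def2-TZVP and -52.0 kcal/mol at ωB97M-V/def2-TZVP: the reaction energy shifts by -3.7 kcal/mol. For this class (33 counted steps), the median shift is -3.8 kcal/mol, with eight of ten between -4.3 kcal/mol and -3.4 kcal/mol; this step is among those counted and lies inside that span. On a further step of the class, its reaction energy at M06-2X/def2-TZVP less 3.8 kcal/mol stands for the one at ωB97M-V/def2-TZVP, allowing 0.5 kcal/mol (how far the span above reaches from its median); what the margin covers is the shift's spread among the counted steps, not the error of either level. For this step the rule yields -48.3 kcal/mol less 3.8 kcal/mol, that is -52.1 kcal/mol; the calculation at ωB97M-V/def2-TZVP has -52.0 kcal/mol; 0.1 kcal/mol apart, inside the margin.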